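Rings first, in this drawing: `c1(cccc(C(=O)O)c1)/C=C/c1c(cc(cc1)O[CH2:7][c:6]1[c:4]([n:1]oc1-c1ccccc1)-[c:3]1[c:2]([Cl:9])ccc[c:8]1[Cl:5])Cl`. A benzoic acid ring reaches through an ethene bridge to a chlorinated benzene ring, whose chlorine sits beside the bridge. From that ring an ether oxygen and a methylene carbon, bearing H7, lead to C6 of an isoxazole. That isoxazole holds a phenyl ring on its carbon beside the ring oxygen, and at C4 it holds a dichlorobenzene ring through C3. The neural network potential OrbMol v2 gave both energies and geometries. I fix my eye on C4-C3. What happens here is a rotation around the bond linking two aromatic rings, by way of the flat form. The isoxazole and the dichlorobenzene ring are the partners in this turn. Now I check the neighbours. Around C4-C3, C2 bears a chlorine, C8 bears a chlorine, C6 bears a methylene carbon and N1 is bare. Which atoms meet on the way through? Going through the plane brings C6 past C8 and N1 past C2. A turn in the opposite sense is equivalent in the drawing, as one ring is symmetric about the axis, and was not computed. How far does the ring pair turn? In the form it leaves the twist about C4-C3 is about 80°, at the transition state 7°, in the form it reaches about 80°. The dihedral angle C6-C4-C3-C2 is -174° in the transition structure. How does the bond C4-C3 respond, and the angle at C3? C4-C3 goes from 1.48 Å in the form it leaves to 1.51 Å at the saddle and to 1.48 Å in the form it reaches. The angle C4-C3-C2 passes from 121° through 122° in the transition state to 121°. How near does H7 come to Cl5, and what does N1 find on its edge? At the transition state, where C6 meets C8, H7···Cl5 is down to 2.48 Å. On the edge where N1 faces C2, the closest contact at the saddle point is N1···Cl9 at 2.71 Å. The potential stands in for ωB97M-V in def2-TZVPD. What does the passage cost, and do the ends differ? Gas-phase electronic energy is meant, counted from the starting minimum, save where noted. The path crosses a saddle point 23.2 kcal/mol above the start in electronic energy, and I note a free energy barrier of 24.3 kcal/mol at 298 K (Grimme's treatment of low modes). The path began from one starting conformer. Now I compare the ends. The end minus the start is 0.1 kcal/mol in electronic energy, too little to call one the lower. In free energy at 298 K the end lies at -0.3 kcal/mol against the start.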